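`[CH:1]#[N+:6][S-:3].O=C/[CH:4]=[CH:2]/c1ccco1`

The question is what a methyl group in place of the hydrogen on C1 does to the barrier of this ring closure, and what differs between the two transition states.

The hydrogen member runs as drawn in `[CH:1]#[N+:6][S-:3].O=C/[CH:4]=[CH:2]/c1ccco1>>O=C[C@H:4]1[S:3][N:6]=[CH:1][C@@H:2]1c1ccco1`. Its three-atom partner `[CH:1]#[N+:6][S-:3]` bears the hydrogen on C1, at one end of the chain C1, N6, S3. The methyl member starts from `C[C:1]#[N+:6][S-:3]`, which bears a methyl group on that same carbon. The other partner, `O=C/[CH:4]=[CH:2]/c1ccco1`, is the same in both members: the furyl ring stands on C2 and the aldehyde group on C4. C1-C2 forms and S3-C4 forms, so the changed group sits directly on an atom that gains a bond, and the new neighbour of that atom carries the furyl ring.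

From the structures one would expect the methyl group to push electron density into the three-atom partner. That electronic gain should be small, and it should favour bonding to the alkene. The forecaster pictured the methyl group close to the furyl ring at the transition state. It reasoned that repulsion between the two would cost more than the electronic gain. The bending of the methyl group away from the axis of the partner was thought to add to that cost. The forecaster concluded that the hydrogen member would have the lower barrier, and it guessed a size for the gap.

Unless something else is named, an energy here is an electronic energy at ωB97M-V/def2-TZVP on geometries from B3LYP-D3(BJ)/def2-SVP in the gas phase, and a barrier is counted from the complex of the two partners. The blind forecast that the hydrogen member would have the lower barrier holds: the barrier in electronic energy above the complex of the two partners at ωB97M-V/def2-TZVP//B3LYP-D3(BJ)/def2-SVP in the gas phase for the methyl member, 13.1 kcal/mol, is higher than that for the hydrogen member, 11.9 kcal/mol. As for the size of the gap, the blind forecast of 1.5 kcal/mol for the gap by which the hydrogen member would lie below the other, both barriers taken in electronic energy above the complex of the two partners at ωB97M-V/def2-TZVP//B3LYP-D3(BJ)/def2-SVP in the gas phase, came out 0.3 kcal/mol too large, which counts as a hit. In the calculation, the barrier in electronic energy above the complex of the two partners at ωB97M-V/def2-TZVP//B3LYP-D3(BJ)/def2-SVP in the gas phase of the methyl member lies 1.2 kcal/mol above that of the hydrogen member. The method behind the geometries gives a barrier of 9.3 kcal/mol in electronic energy above the complex of the two partners at B3LYP-D3(BJ)/def2-SVP in the gas phase for the hydrogen member. From that same method comes a barrier of 11.0 kcal/mol in electronic energy above the complex of the two partners at B3LYP-D3(BJ)/def2-SVP in the gas phase for the methyl member.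

Turning to the two transition states, the bond orders are of Wiberg's kind, in the IAO basis, at B3LYP-D3(BJ)/def2-SVP. The next bond to ask about is C1-C2, on the changed carbon. The optimised structures show lengths of 2.15 Å for C1-C2 and 2.77 Å for S3-C4 at the transition state of the hydrogen member, next to lengths of 2.16 Å for C1-C2 and 2.66 Å for S3-C4 at the transition state of the methyl member. The two members are about the same in the C1-C2 distance, the share of its change in bond order that C1-C2 has made and the share of its change in bond order that S3-C4 has made, all at the transition state. That leaves S3-C4, at the sulfur end of the partner. Here S3-C4 at the transition state of the hydrogen member, 2.77 Å, is longer than that bond at the transition state of the methyl member, 2.66 Å. On the position along the path, the transition state is early in both members.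

The path ends at the products `O=C[C@H]1SN=C[C@@H]1c1ccco1` and `CC1=NS[C@@H](C=O)[C@@H]1c1ccco1`. For the whole step, the calculation finds that the reaction energy in electronic energy between the minima at the two ends of the path at ωB97M-V/def2-TZVP//B3LYP-D3(BJ)/def2-SVP in the gas phase for the methyl member, -37.3 kcal/mol, is higher than that for the hydrogen member, -41.2 kcal/mol.

And how does the S3-C4 distance at the transition state go with the barrier in this pair?

In this pair the lower barrier in electronic energy above the complex of the two partners at ωB97M-V/def2-TZVP//B3LYP-D3(BJ)/def2-SVP in the gas phase goes with the longer S3-C4 distance at the transition state.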